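How should I read this step, from the ketone on the left to the silyl enol ether on the right?

Start from the drawing: `c1cncc(C[C:5](=[O:6])[CH2:9][SiH3:1])c1>>c1cncc(C[C:5]([O:6][SiH3:1])=[CH2:9])c1`. The step drawn here, read from left to right, is a 1,3-shift of a silyl group from carbon to oxygen.

Take the left side first, `[O:6]=[C:5]([CH2:9][SiH3:1])Cc1cccnc1`. C5 is a ketone carbon, double-bonded to O6, and O6 has no other partner. C5 also carries two methylene carbons: C9 on one side and, on the other, an unlabelled methylene that links it to a pyridine ring. That ring has six atoms, one of them nitrogen, and one ring carbon stands between the nitrogen and the carbon bearing the link. C9 holds two hydrogens and Si1, and Si1 holds three hydrogens, with C9 as its only carbon neighbour.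

Now the right side, `[CH2:9]=[C:5](Cc1cccnc1)[O:6][SiH3:1]`, a silyl enol ether. The new bond is Si1-O6, and Si1-C9 is lost. C5-O6 drops to a single bond, and C9-C5 rises to a double bond. In this molecule O6 bridges C5 and Si1, C5 is an alkene carbon, and C9 is a methylene end bound to C5 and its two hydrogens.

A reaction energy is the difference between the reactant and the product, each at its lowest located minimum; electronic energies in the gas phase are used throughout; only the level of the energy changes: the geometries are those of B3LYP-D3(BJ)/def2-SVP. For this step the calculation gives a reaction energy of -7.5 kcal/mol at B3LYP/def2-SVP and of -4.6 kcal/mol at B3LYP-D3(BJ)/def2-SVP; the shift is +2.9 kcal/mol. Over 203 counted steps of this class, the shift has a median of +1.4 kcal/mol, eight of ten from +0.2 kcal/mol to +2.8 kcal/mol; this step, one of those counted, lies over that span. With a further step of this class in hand, the reaction energy at B3LYP-D3(BJ)/def2-SVP is estimated as the one at B3LYP/def2-SVP plus 1.4 kcal/mol, allowing 1.4 kcal/mol, that span's farthest reach from its median; it is the shift's spread that the margin measures: how near either level comes to the true value is another matter. This step by the rule: -7.5 kcal/mol plus 1.4 kcal/mol comes to -6.1 kcal/mol; the calculation at B3LYP-D3(BJ)/def2-SVP has -4.6 kcal/mol; the difference, 1.5 kcal/mol, is outside the margin.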